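Look at the step as drawn: `c1cc(/C=N/NC(=S)N2CCOCC2)[c:9]([O-:2])cc1OC.[CH2:5]([Br:8])C=C>>c1c(/C=N/NC(N2CCOCC2)=S)[c:9]([O:2][CH2:5]C=C)cc(c1)OC.[Br-:8]`. What sits on the reacting atoms? O2 carries the formal negative charge and is bonded to C9, a ring carbon. The ring carbon next to C9 bears the side chain with the carbon-nitrogen double bond, and the methoxy group stands on the ring carbon two bonds from C9 on the other side. And C5? It is a methylene carbon that holds Br8 on one side and the vinyl group on the other. Compare the two sides of the reaction and you can read off the change: O2-C5 forms, C5-Br8 breaks, and Br8 appears as bromide among the products. The drawing shows an SN2 attack on an alkyl halide by an aryloxide.

How high is the barrier of this step? Which kind of energy do you quote, and from which zero do you count? Keep this convention in mind: the zero is the isolated molecules, in gas-phase electronic energy, where nothing else is named. The origin of the coordinates and energies is OrbMol v2, a neural network potential. This step has a 4.6 kcal/mol barrier, in electronic energy, above the separated molecules. A single starting conformer underlies the barrier.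

Is that the only correct number? Leave bare electronic energy now and turn to free energy, with its low modes treated after Grimme. What does that treatment do? It places each vibration between an oscillator on a spring and a free rotor, and the softer the vibration, the closer to the rotor. On the scale of free energy (Grimme's treatment of low modes, 1 atm and 298 K), the barrier from the separate molecules is 13.4 kcal/mol higher than in electronic energy. The step now carries an 18.0 kcal/mol barrier, in free energy, above the separated molecules.

Now the zero. Do you count from the two molecules apart, or from the pair that they form? Counting from the complex of both partners instead of the separate molecules puts 11.5 kcal/mol on the electronic barrier. The step then shows a 16.1 kcal/mol barrier, in electronic energy, above the two partners' complex. Beside it stands a 16.0 kcal/mol barrier, in free energy, above the partners' complex. The potential stands in for ωB97M-V with def2-TZVPD.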